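`CC(C)[C:1](C)=[C:7]=O.CC(C)[CH:4]=[O:3]>>CC(C)[C@:1]1(C)[C:7](=O)[O:3][C@@H:4]1C(C)C`

`CC(C)[C:1](C)=[C:7]=O.FC(F)(F)[CH:4]=[O:3]>>CC(C)[C@:1]1(C)[C:7](=O)[O:3][C@@H:4]1C(F)(F)F`

Read from left to right, both reactions drawn here are of one class: each is a [2+2] cycloaddition of a ketene with a carbonyl compound to a beta-lactone.

The ketene stays the same in the isopropyl member and the trifluoromethyl member: C1 carries a methyl group and an isopropyl group and is double-bonded to C7, and C7 is double-bonded to its own oxygen. The partner in each member is an aldehyde, with C4 double-bonded to O3 and carrying one hydrogen. The bond changes are also shared by both reactions. Two bonds form, C1-C4 and C7-O3. C1-C7 drops to a single bond, and C4-O3 drops to a single bond. Neither of these two atom pairs comes apart, and the oxygen on C7 stays a carbonyl oxygen. The one group that is changed stands on C4: it is an isopropyl group in the isopropyl member and a trifluoromethyl group in the trifluoromethyl member. It therefore sits directly on a reacting atom, one that gains a bond to C1. Each product is a lactone with a four-membered ring. The ring runs C1, C7, O3, C4, and C1 keeps its methyl and isopropyl groups as ring substituents, while C4 keeps its hydrogen and the changed group.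

The geometries come from B3LYP-D3(BJ)/def2-SVP for both levels; both members' barriers are counted from the separated molecules; two barriers that lie 1.0 kcal/mol or less apart count as too close to call; the numbers compared are electronic energies in the gas phase. At B3LYP/def2-SVP one finds a barrier of 30.3 kcal/mol for the isopropyl member and of 25.6 kcal/mol for the trifluoromethyl member: the two lie 4.7 kcal/mol apart, and the trifluoromethyl member has the lower barrier. The barriers at B3LYP-D3(BJ)/def2-SVP are 22.9 kcal/mol for the isopropyl member and 18.1 kcal/mol for the trifluoromethyl member; the trifluoromethyl member's is the lower by 4.8 kcal/mol. Going from B3LYP/def2-SVP to B3LYP-D3(BJ)/def2-SVP, the barrier of the isopropyl member moves by -7.4 kcal/mol, that of the trifluoromethyl member by -7.5 kcal/mol: the gap (the trifluoromethyl member's barrier less the isopropyl member's) goes from -4.7 kcal/mol to -4.8 kcal/mol and so moves by 0.1 kcal/mol. With 461 pairs of 357 reactions of this class counted, 5.6 kcal/mol is the median size of a barrier's move and 0.7 kcal/mol that of a gap's; eight of ten gaps move by 1.4 kcal/mol or less; of the 356 pairs whose gap is called at B3LYP/def2-SVP, the order at B3LYP-D3(BJ)/def2-SVP is the same in 318, the reverse in 1 and too close to call in 37; this pair is among those counted. As for a further pair of this class, the estimate of the gap at B3LYP-D3(BJ)/def2-SVP is the gap at B3LYP/def2-SVP, to within 1.4 kcal/mol in eight cases of ten; against a gap's 0.7 kcal/mol, a barrier's own median move is 5.6 kcal/mol: twice as much or more; what is counted is what the change of level does to a pair's gap, not the error of either level. For this pair the gap's move is 0.1 kcal/mol: within the 1.4 kcal/mol that covers eight cases of ten; the pair's order holds: the trifluoromethyl member has the lower barrier at B3LYP/def2-SVP and at B3LYP-D3(BJ)/def2-SVP.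

How often such an estimate holds was counted on some computed cases of the class; for further cases it may hold less often.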